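Note to self on this one. The forecaster saw the drawn structures, the bonds that change, the level and the medium, and it saw no number from the calculation. The reaction as drawn:

`C(=C1\N=C(C=C1C)C)/c1c(-c2sccc2)no[c:7]1[O-:3].c1cc(ccc1F)[CH2:8][Br:9]>>C1(/N=C(C=C1C)C)=C\c1[c:7]([O:3][CH2:8]c2ccc(cc2)F)onc1-c1cccs1.[Br-:9]`

The step is a substitution of halide by an aryloxide.

Reading the drawing: the substrate carries the negative charge on O3, and O3 sits on C7. In the fluorobenzyl bromide, C8 is the methylene carbon, bonded to Br9 and to the ring with the fluorine para to it. O3-C8 forms and C8-Br9 breaks. In the products, O3 is bonded to both C7 and C8, and bromide is a separate anion.

The forecaster pictured O3 attacking C8 from the side opposite the bromine. It reasoned that the charge on O3 would be spread through C7 and the ring and on into the exocyclic alkene and the imine nitrogen. It concluded that O3 would be a weak nucleophile. The barrier should therefore sit above that for a localised oxygen anion. The forecaster assumed that the fluorophenyl ring would stabilise C8 at the transition state and lower the barrier. It also thought that contacts between the anion and nearby hydrogens would be partly given up there. The forecaster expected a small driving force and a stabilised anion to give a transition state central to somewhat late in bromine departure. The carbon-bromine bond should be clearly stretched, and the forming carbon-oxygen bond should be long.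

Now the numbers. Both geometries and energies were produced by a neural network potential, OrbMol v2. The scale is gas-phase electronic energy, from the complex of the two partners, except where stated.

For the height of the saddle point, this step comes out with a barrier of 22.9 kcal/mol; the blind forecast of 16.0 kcal/mol for the barrier proved 6.9 kcal/mol too low. The path began from one initial conformer.

Next, the transition state itself, and a note on terms: bond orders (Wiberg) and charges were computed with GFN2-xTB. Looking at the two partners, the substrate has given up charge at the saddle point, and the fluorobenzyl bromide has taken up charge at the transition state. The bonds at the saddle point show O3-C8 with a bond order of 0.40 in the transition structure and C8-Br9 with a bond order of 0.35, along with C7-O3 with a bond order of 1.33.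

Lengths of the forming bond: the product side has O3-C8 of length 1.46 Å at the path's product end. The computed saddle point shows O3-C8 measuring 1.89 Å at the transition state; the guess of 1.97 Å for O3-C8 came out 0.08 Å too long.

Turning to the bond to bromine, the reactant side shows C8-Br9 measuring 1.98 Å at the reactant end of the path. In the calculation, the saddle point has C8-Br9 measuring 2.68 Å at the saddle point. The guess of 2.33 Å for C8-Br9 turned out 0.35 Å too short. The potential aims to copy ωB97M-V/def2-TZVPD.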